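Two bonds have to be made, and none has to be broken, in `C[N-:9][N+:5]#[C:8]C(F)(F)F.OC[C:4]#[CH:1]>>C[n:9]1[n:5][c:8](C(F)(F)F)[c:4](CO)[cH:1]1`: C8-C4 and N9-C1. As drawn, from left to right, this step is a 1,3-dipolar cycloaddition of a nitrile imine to an alkyne. One reactant, `C[N-:9][N+:5]#[C:8]C(F)(F)F`, carries a methyl group on N9, which bears the formal negative charge; N5, next to it, bears the formal positive charge and is triply bonded to C8, the carbon that holds the trifluoromethyl group. The other reactant, `OC[C:4]#[CH:1]`, is a terminal alkyne with its triple bond between C1, which bears a hydrogen, and C4, which holds the hydroxymethyl group. The new bond C8-C4 joins the carbon with the trifluoromethyl group to the substituted end of the alkyne, and the new bond N9-C1 joins the methylated nitrogen to the terminal carbon. In the product, `C[n:9]1[n:5][c:8](C(F)(F)F)[c:4](CO)[cH:1]1`, these atoms make a ring of five, N9, N5, C8, C4 and C1 in that order, with the two carbon substituents on the adjacent atoms C8 and C4. C8-N5 and C4-C1, triple as drawn in the reactants, stand there as ring bonds, and the formal charges on N9 and N5 are gone. A solvent model enters by single points alone, on the geometries optimised in the gas phase; each barrier stands above the separated molecules; all barriers rest on electronic energies from B3LYP-D3(BJ)/def2-SVP. This step's barrier stands at 2.5 kcal/mol in the gas phase and at 3.6 kcal/mol in a conductor-like polarizable continuum model of toluene: the change of medium shifts the barrier by +1.1 kcal/mol. Taking the 341 counted steps of the class together, the barrier shifts by a median of +1.2 kcal/mol, in eight of ten steps by +0.8 kcal/mol to +1.7 kcal/mol; this step, itself counted, lies within that span. Where a further step of this class comes in, to get the barrier in the conductor-like model of toluene, add 1.2 kcal/mol to the one in the gas phase, the margin being 0.5 kcal/mol, the farthest that the span runs from its median; the margin is on the shift alone, not on how true the continuum model is. With this step's own numbers the rule reads 2.5 kcal/mol plus 1.2 kcal/mol, or 3.7 kcal/mol; computed in the conductor-like model of toluene, the barrier is 3.6 kcal/mol; the two lie 0.1 kcal/mol apart, inside the margin; without the 1.2 kcal/mol of the rule the gap is 1.1 kcal/mol.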